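The step as drawn is `[BH3-:5][NH3+:7].c1cncc([C:4](C2CC2)=[O:9])c1>>[BH2:5][NH2:7].c1cncc([C@H:4](C2CC2)[OH:9])c1`. As drawn, from left to right, this step is a transfer of two hydrogens from an amine borane to a carbonyl group. Boron B5 of the amine borane bears three hydrogens, H5 among them, and a formal negative charge; nitrogen N7, bonded to B5, bears three hydrogens, H7 among them, and a formal positive charge. The second molecule is a ketone: carbonyl carbon C4 is double-bonded to oxygen O9 and carries a cyclopropyl group and a pyridine ring. That ring is attached at a carbon separated from the ring nitrogen by one further carbon. On the product side stand two molecules. One is a neutral boron-nitrogen species, in which B5 and N7 each bear two hydrogens and neither bears a formal charge. The other is an alcohol. H5 passes from B5 to C4: the B5-H5 bond breaks and the H5-C4 bond forms. H7 passes from N7 to O9: the H7-N7 bond breaks and the H7-O9 bond forms. The C4-O9 bond drops to a single bond. C4 bears four different groups in the alcohol, namely hydrogen (the former H5), the hydroxyl oxygen O9, the cyclopropyl group and the pyridine ring, and is drawn with one defined configuration. Both levels are run on one set of geometries, from B3LYP-D3(BJ)/def2-SVP; each reaction energy is taken between the separate, relaxed molecules of the two sides; the energies are electronic, in the gas phase. This step's reaction energy is -18.7 kcal/mol at M06-2X/def2-TZVP and -16.8 kcal/mol at ωB97M-V/def2-TZVP; the shift is +1.9 kcal/mol. Over 296 counted steps of this class, the median shift is +2.3 kcal/mol, with eight of ten between +2.0 kcal/mol and +2.7 kcal/mol; this step is among those counted and lies under that span. Given a further step of the class, add 2.3 kcal/mol to its reaction energy at M06-2X/def2-TZVP to estimate the one at ωB97M-V/def2-TZVP, give or take 0.4 kcal/mol, that span's farthest reach from its median; the margin is on the shift between the two levels alone, not on how accurate either level is. Applied to this step, the rule turns -18.7 kcal/mol into -16.4 kcal/mol (plus 2.3 kcal/mol); the value computed at ωB97M-V/def2-TZVP is -16.8 kcal/mol, 0.4 kcal/mol away, inside the margin; since the margin is the span's longer side, a step beyond the end nearer the median can still lie inside it.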